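Question: what happens, bond by bond, in the step `C[C:3](C)=[CH:5][CH2:2][O:9][S@:7](=O)C1CCC1>>C[C:3](C)([CH:5]=[CH2:2])[S:7](=O)(C1CCC1)=[O:9]`, and how high is its barrier?

The ring in which the bonds change holds five atoms: S7, O9, C2, C5 and C3. The step drawn here, read from left to right, is a [2,3] rearrangement of an allyl sulfinate to an allyl sulfone. Reading round this ring from the drawing, the new bond C3-S7 forms and C2-O9 breaks. C3-C5 drops to a single bond, and C5-C2 rises to a double bond. O9-S7 rises to a double bond, so the sulfur ends up with two doubly bound oxygens. Two methyl groups sit on C3, the carbon that receives the sulfur, and C2 is a methylene end. The sulfur carries a cyclobutyl group and its second oxygen from the start, and both stay in place through the step.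

Three questions remain. How long are the two bonds at the saddle point? Which of them has changed further there? Where does the charge go as O9 parts from C2?

The ends of the path supply the scale, with a C2-O9 distance of 1.44 Å at the reactant end of the path and a C3-S7 distance of 1.88 Å at the product end of the path. The saddle point has C3-S7 at 2.66 Å and C2-O9 at 2.17 Å at the transition state. For the comparison of progress, by bond order is meant the Wiberg bond order in the IAO basis, by charge the IAO charge, at B3LYP-D3(BJ)/def2-SVP. C3-S7 stands at 22% of its change in bond order at the transition state, and C2-O9 stands at 69% of its change in bond order. As for the sequence, along the path C3-S7 lags behind C2-O9. The two forming and breaking bonds have made 46% of their change in bond order on average at the transition state, and the transition state is central. Along the path the bonds change in one stage. Along the carbon chain, the saddle point has a bond order of 1.41 for C3-C5 at the transition state and a bond order of 1.49 for C5-C2.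

On the charge, the calculation has O9 with a charge of -0.57 e at the reactant end of the path and O9 with a charge of -0.78 e at the transition state. Its partner in the ring shows S7 with a charge of 1.21 e at the reactant end of the path and S7 with a charge of 1.37 e at the transition state.

How high is the climb to this saddle point? Unless the sentence names something else, read every energy as free energy (low modes after Grimme, 1 M) at ωB97M-V/def2-TZVP on geometries from B3LYP-D3(BJ)/def2-SVP in the gas phase and every barrier as measured from the reactant at its lowest located minimum. The calculation gives a barrier of 33.2 kcal/mol above the reactant at its lowest located minimum, in free energy (low modes after Grimme, 1 M) at ωB97M-V/def2-TZVP//B3LYP-D3(BJ)/def2-SVP in the gas phase. And where does the step end? It closes with a reaction energy that comes to -10.2 kcal/mol between the reactant and the product, each at its lowest located minimum, in free energy (low modes after Grimme, 1 M) at ωB97M-V/def2-TZVP//B3LYP-D3(BJ)/def2-SVP in the gas phase.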